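How high is the barrier of this step, and how far does it depend on the kind of calculation?

Begin with the groups on the reacting atoms in the reaction as drawn: `CC(=O)/[CH:6]=[N+:2](\C)[CH2-:1].CO[C:3](C)=[CH2:5]>>CO[C@:3]1(C)[C@@H:6](C(C)=O)[N:2](C)[CH2:1][CH2:5]1`. The step drawn here, read from left to right, is a 1,3-dipolar cycloaddition of an azomethine ylide to an alkene. In the ylide `[CH2-:1]/[N+:2](C)=[CH:6]/C(C)=O`, N2 carries the positive charge and a methyl group. It is double-bonded to C6, which bears one hydrogen and an acetyl group, and single-bonded to C1, a methylene end with the negative charge. In the alkene `[CH2:5]=[C:3](C)OC`, C3 bears a methoxy group and a methyl group and is double-bonded to C5, the methylene end. Two bonds form: C6-C3 and C1-C5. C3-C5 and N2-C6 each drop to a single bond. The product `CO[C@@:3]1(C)[CH2:5][CH2:1][N:2](C)[C@@H:6]1C(C)=O` has a new five-membered ring that contains a neutral nitrogen. In that ring, C3 keeps its methoxy and methyl groups and now has C6 as a neighbour, C6 keeps its acetyl group and hydrogen, and N2 keeps its methyl group with no formal charge.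

Gas phase, electronic energies, barriers from the separated molecules; the geometries come from B3LYP-D3(BJ)/def2-SVP. Between B3LYP/def2-SVP and B3LYP-D3(BJ)/def2-SVP this step's barrier moves by -10.9 kcal/mol: from 15.0 kcal/mol to 4.1 kcal/mol. Computed alike, 170 steps of its class show a median move of -9.2 kcal/mol; eight of ten of those steps lie between -10.6 kcal/mol and -7.5 kcal/mol: this step lies under the lower end of that span. For a next step computed alike, put the B3LYP-D3(BJ)/def2-SVP barrier at the B3LYP/def2-SVP barrier plus the class's median, allowance 1.7 kcal/mol: eight of ten or more of the steps counted came within the allowance. With no median added, this step's two barriers, 15.0 kcal/mol and 4.1 kcal/mol, are 10.9 kcal/mol apart; the sum with the median, 5.8 kcal/mol, is 1.7 kcal/mol off, within the allowance; the allowance is the longer of the span's two sides from the median, so a step beyond the end nearer the median can still lie within the allowance. This step is not among the 170 steps counted.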